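`C[C:4](=[CH2:9])[N-:7][N+:3]#[C:5]CC#N>>C[C:4]1=[N:7][N:3]=[C:5](CC#N)[CH2:9]1`

`C[C:4](=[CH2:9])[N-:7][N+:3]#[C:5]c1cccc(F)c1>>C[C:4]1=[N:7][N:3]=[C:5](c2cccc(F)c2)[CH2:9]1`

Read from left to right, both reactions drawn here are of one class: each is a 1,5-electrocyclisation of an N-vinyl nitrile imine.

The single change between the two structures is the group on C5: the cyanomethyl member carries a cyanomethyl group there, the 3-fluorophenyl member a 3-fluorophenyl ring. That group sits directly on an atom that gains a bond. In the cyanomethyl member the carbon bonded to C5 is a methylene that bears the cyano group; in the 3-fluorophenyl member it is a ring carbon, and the fluorine stands at the meta position of that ring. The rest is the same in both. Each reactant is an open chain running C9, C4, N7, N3, C5. C9 is a methylene end, double-bonded to C4; C4 also bears a methyl group and is bonded to N7, which carries the negative charge; N3 carries the positive charge and is triple-bonded to C5. One bond forms, C5-C9, joining the two ends of the chain, and no bond breaks. N7-C4 rises to a double bond. C4-C9 drops to a single bond. C5-N3 is drawn double in the product. Each product is a neutral five-membered ring with its two nitrogens adjacent. C9 stands in it as a methylene between C4, which keeps the methyl group, and C5, which keeps the changed group.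

Each structure is the one optimised at B3LYP-D3(BJ)/def2-SVP, whatever the level of its energy; two barriers that lie 1.0 kcal/mol or less apart count as too close to call; the kind of energy and the medium stay the same throughout: electronic energy, in the gas phase; either member's barrier starts from the reactant at its lowest located minimum.

The cyanomethyl member's barrier stands at 17.3 kcal/mol and the 3-fluorophenyl member's at 18.5 kcal/mol at M06-2X/def2-TZVP; between the two lies a gap of 1.2 kcal/mol, the cyanomethyl member being the lower.

At ωB97M-V/def2-TZVP, the cyanomethyl member has a barrier of 13.4 kcal/mol and the 3-fluorophenyl member one of 13.5 kcal/mol, a gap of 0.1 kcal/mol: too close to call.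

From M06-2X/def2-TZVP to ωB97M-V/def2-TZVP the cyanomethyl member's barrier moves by -3.9 kcal/mol and the 3-fluorophenyl member's by -5.0 kcal/mol; with its sign, as the 3-fluorophenyl member's barrier less the cyanomethyl member's, the gap reads +1.2 kcal/mol and then +0.1 kcal/mol: a move of 1.1 kcal/mol.

Across 86 counted pairs of 59 reactions in this class, the median size of a barrier's move is 4.9 kcal/mol, that of a gap's move 0.1 kcal/mol; 0.3 kcal/mol or less holds for eight of ten gaps; the order that is called at M06-2X/def2-TZVP, in 25 pairs, stands at ωB97M-V/def2-TZVP in 18, is turned round in none and is too close to call in 7; the count holds this pair too.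

Turning to a further pair of the class, the gap at M06-2X/def2-TZVP carries over to ωB97M-V/def2-TZVP as it is, within 0.3 kcal/mol in eight cases of ten; a single barrier is another matter: its median move, 4.9 kcal/mol, is at least twice the gap's, 0.1 kcal/mol; none of these numbers says how accurate either level is.

Here the gap moves by 1.1 kcal/mol and so lies beyond the 0.3 kcal/mol that eight of ten keep; the pair's order, called at M06-2X/def2-TZVP, comes too close to call at ωB97M-V/def2-TZVP.

How often such an estimate holds was counted on some computed cases of the class; for further cases it may hold less often.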